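`CC(C)/[CH:7]=[S+:3]/[O-:1].Fc1ccccc1[CH:8]=[CH2:4]>>CC(C)[C@@H:7]1[S:3][O:1][C@@H:8](c2ccccc2F)[CH2:4]1`

`CC(C)/[CH:7]=[S+:3]/[O-:1].C1CC([CH:8]=[CH2:4])C1>>CC(C)[C@@H:7]1[S:3][O:1][C@@H:8](C2CCC2)[CH2:4]1`

One class holds both reactions shown: taken from left to right as drawn, either one is a 1,3-dipolar cycloaddition of a sulfine (a thiocarbonyl oxide) to an alkene.

The single change between the two drawings is the group on C8: the 2-fluorophenyl member carries a 2-fluorophenyl ring there, and the cyclobutyl member carries a cyclobutyl ring. The left-hand side of each reaction has two separate molecules. One is the sulfine common to both members, in which C7 bears an isopropyl group and a hydrogen and is double-bonded to S3; S3 has a formal positive charge and is bonded to O1, which has a formal negative charge. The other is an alkene, with the terminal methylene carbon C4 double-bonded to C8. The right-hand side of each reaction has one molecule, a saturated five-membered ring that runs C7, S3, O1, C8, C4 and closes back on C7. In both members, C7-C4 forms, and O1-C8 forms. C7-S3 drops to a single bond, and C4-C8 drops to a single bond. The formal charges on S3 and O1 are gone. On the left-hand side, the varied group is bonded directly to the alkene carbon C8. On the right-hand side, it is bonded to the same atom, now the ring carbon between O1 and C4. It therefore sits on an atom whose bonds change. In the 2-fluorophenyl member, the fluorine sits further off, on the ring carbon next to the one bonded to C8.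

Two reaction energies within 1.0 kcal/mol of each other are too close to call; otherwise the more negative one is named as the lower; the same structures, those optimised at B3LYP-D3(BJ)/def2-SVP, are used at both levels; gas phase and electronic energy are common to the four reaction energies; both reaction energies are defined alike: the difference between the separate, relaxed molecules of the two sides, with the left-hand side subtracted.

Taken at B3LYP-D3(BJ)/def2-SVP, the reaction energy is -44.6 kcal/mol in the 2-fluorophenyl member's case and -46.8 kcal/mol in the cyclobutyl member's: the cyclobutyl member is lower in reaction energy by 2.2 kcal/mol.

The reaction energies at B3LYP-D3(BJ)/def2-TZVP are -26.1 kcal/mol (the 2-fluorophenyl member) and -28.1 kcal/mol (the cyclobutyl member): a difference of 2.0 kcal/mol, and the cyclobutyl member lies lower.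

Run the cyclobutyl member's reaction forwards and the 2-fluorophenyl member's backwards, on paper: the energy of that exchange is the cyclobutyl member's reaction energy less the 2-fluorophenyl member's.

The 2-fluorophenyl member's reaction energy shifts by +18.5 kcal/mol between B3LYP-D3(BJ)/def2-SVP and B3LYP-D3(BJ)/def2-TZVP; the cyclobutyl member's shifts by +18.7 kcal/mol; the difference was -2.2 kcal/mol and becomes -2.0 kcal/mol: a change of 0.2 kcal/mol.

In this class, where 480 pairs of 376 reactions are counted, the median shift of a reaction energy is 18.3 kcal/mol in size, the median change of a difference 0.6 kcal/mol; eight in ten differences change by 1.5 kcal/mol or less; a lower member is named at B3LYP-D3(BJ)/def2-SVP in 374 pairs; at B3LYP-D3(BJ)/def2-TZVP that member stays lower in 329, gives way in 2, and the call is too close in 43; this pair is part of that count.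

If the pair is a new one of this class, take the difference as it stands at B3LYP-D3(BJ)/def2-SVP and use that value at B3LYP-D3(BJ)/def2-TZVP: eight pairs out of ten stay within 1.5 kcal/mol; the lower member stays the lower in 329 of 374 pairs that can be ranked; the 0.6 kcal/mol of a difference compares with 18.3 kcal/mol for a reaction energy on its own: at least double; the accuracy of either level is not what these counts test.

The rule, applied to this pair, misses by 0.2 kcal/mol, within the 1.5 kcal/mol allowed; and the cyclobutyl member keeps the lower reaction energy from B3LYP-D3(BJ)/def2-SVP to B3LYP-D3(BJ)/def2-TZVP.

How often such an estimate holds was counted on some computed cases of the class; for further cases it may hold less often.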